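As drawn in `CC[CH2:4]/[CH:7]=[CH:11]\[CH:5]=[CH:8]/[C:6](OC)=[CH2:10]>>CC/[CH:4]=[CH:7]/[CH:11]=[CH:5]\[CH:8]=[C:6](\OC)[CH3:10]`, C4 bears an ethyl group and H4, and it is attached to one end of an unbroken run of three double bonds, C7-C11, C5-C8 and C6-C10. C6, next to C10, carries a methoxy group, and C10 is a terminal methylene. H4 has to travel from C4 to C10, so the H4-C4 bond breaks and the H4-C10 bond forms. C7-C11, C5-C8 and C6-C10 drop to single bonds, while C4-C7, C11-C5 and C8-C6 rise to double bonds. In the drawn product, C10 is a methyl group.

The step drawn here, read from left to right, is a [1,7]-sigmatropic hydrogen shift.

The forecaster reasoned that the two cis double bonds would bring C4 and C10 close enough for H4 to bridge them. The forecaster pictured one concerted helical motion of the hydrogen and the pi electrons. The forecaster argued that the methoxy group on C6 would lower the barrier slightly. The forecaster concluded that the preorganized ends and the light hydrogen would help the shift. For the reaction energy, the forecaster reasoned from alkene substitution. The forecaster argued that the product would gain one alkyl substituent on its enol ether double bond and would convert a cis linkage into a trans one. The forecaster concluded that the product would be moderately more stable with full conjugation kept.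

For the energies that come next, unless something else is named, an energy here is an electronic energy at ωB97M-V/def2-TZVP on geometries from B3LYP-D3(BJ)/def2-SVP in the gas phase, and a barrier is counted from the reactant at its lowest located minimum. The calculation arrives at a barrier of 27.9 kcal/mol in electronic energy above the reactant at its lowest located minimum at ωB97M-V/def2-TZVP//B3LYP-D3(BJ)/def2-SVP in the gas phase. The blind forecast of 22.0 kcal/mol for the barrier in electronic energy above the reactant at its lowest located minimum at ωB97M-V/def2-TZVP//B3LYP-D3(BJ)/def2-SVP in the gas phase lies 5.9 kcal/mol under the calculated value.

Other methods can be set beside this value on the same structures. The barrier in electronic energy above the reactant at its lowest located minimum in the gas phase, always with the saddle point and the minima on both sides as optimised at B3LYP-D3(BJ)/def2-SVP, comes to 21.8 kcal/mol at B3LYP-D3(BJ)/def2-SVP, 22.5 kcal/mol at B3LYP-D3(BJ)/6-31G(d), 25.1 kcal/mol at ωB97X-D/6-311+G(d,p) and 27.9 kcal/mol at ωB97M-V/def2-TZVP. Each change can also be taken against the method of the geometry. Going from B3LYP-D3(BJ)/def2-SVP to B3LYP-D3(BJ)/6-31G(d)//B3LYP-D3(BJ)/def2-SVP, in electronic energy in the gas phase, moves the barrier, counted from the reactant at its lowest located minimum, by 0.7 kcal/mol, which counts as about the same. A second comparison changes the functional too. Going from B3LYP-D3(BJ)/def2-SVP to ωB97X-D/6-311+G(d,p)//B3LYP-D3(BJ)/def2-SVP, in electronic energy in the gas phase, raises the barrier, counted from the reactant at its lowest located minimum, by 3.3 kcal/mol.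

Continuum solvent comes last, with two models for each of two solvents. Going from the gas phase to a conductor-like polarizable continuum model of acetonitrile at B3LYP-D3(BJ)/def2-SVP, in electronic energy, moves the barrier, counted from the reactant at its lowest located minimum, by 0.2 kcal/mol, which counts as about the same, and going from the gas phase to the SMD (solvation model based on density) continuum model of acetonitrile at B3LYP-D3(BJ)/def2-SVP, in electronic energy, moves the barrier, counted from the reactant at its lowest located minimum, by 0.2 kcal/mol, which counts as about the same. The other solvent is next. Going from the gas phase to a conductor-like polarizable continuum model of toluene at B3LYP-D3(BJ)/def2-SVP, in electronic energy, moves the barrier, counted from the reactant at its lowest located minimum, by 0.1 kcal/mol, which counts as about the same, and going from the gas phase to the SMD (solvation model based on density) continuum model of toluene at B3LYP-D3(BJ)/def2-SVP, in electronic energy, moves the barrier, counted from the reactant at its lowest located minimum, by 0.1 kcal/mol, which counts as about the same.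

The step leads on to its product. The path ends with a reaction energy of -6.8 kcal/mol in electronic energy between the minima at the two ends of the path at ωB97M-V/def2-TZVP//B3LYP-D3(BJ)/def2-SVP in the gas phase. The same minima show a reaction energy of -8.1 kcal/mol in electronic energy between the minima at the two ends of the path at B3LYP-D3(BJ)/def2-SVP in the gas phase. The separate molecules show a reaction energy of -5.3 kcal/mol in electronic energy between the separate, relaxed molecules of the two sides at ωB97M-V/def2-TZVP//B3LYP-D3(BJ)/def2-SVP in the gas phase. Concerning the energy of the step as a whole, the blind forecast of -5.0 kcal/mol for the reaction energy in electronic energy between the separate, relaxed molecules of the two sides at ωB97M-V/def2-TZVP//B3LYP-D3(BJ)/def2-SVP in the gas phase lies 0.3 kcal/mol over the calculated value and counts as a hit.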